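In `[H]/[N:8]=[C:2]([O:9]C)/[C:4](C)=[CH:1]/N` the methoxy oxygen O9 sits on C2, the carbon of the imine group whose nitrogen is N8. C2 is bonded to C4, which carries a methyl group, and C4 is joined by a double bond to C1, a carbon that bears one hydrogen and an amino group. In the product `C[O:9][CH:1](N)[C:4](C)=[C:2]=[NH:8]` the methoxy group stands on C1 beside the amino group, and C4, C2 and N8 make a chain of two cumulated double bonds. Reading one drawing against the other, C1-O9 forms and C2-O9 breaks. C4-C1 drops to a single bond and C2-C4 rises to a double bond. The methoxy group therefore moves across the three-carbon unit from one end to the other, and at the saddle point the reacting atoms O9, C2, C4 and C1 form a ring of four atoms.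

How high is the climb to such a four-membered saddle point, and how much does the number move when other levels are applied to the same set of optimised structures? For the energies a convention is needed: the level is B3LYP-D3(BJ)/def2-SVP in the gas phase and the energies are given in electronic energy, unless something else is named; a barrier is counted from the minimum at the reactant end of the path. On its own geometries the calculation gives a barrier of 57.4 kcal/mol in electronic energy above the minimum at the reactant end of the path at B3LYP-D3(BJ)/def2-SVP in the gas phase. For the other levels the answer comes as single points: with the saddle point and the minima on both sides kept as optimised at B3LYP-D3(BJ)/def2-SVP, the barrier in electronic energy above the minimum at the reactant end of the path in the gas phase comes to 57.5 kcal/mol at B3LYP/def2-SVP, 63.4 kcal/mol at M06-2X/def2-TZVP, 59.8 kcal/mol at ωB97M-V/def2-TZVP and 57.4 kcal/mol at B3LYP-D3(BJ)/def2-SVP.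

What does the product cost relative to the reactant? At the level of the geometries the calculation gives a reaction energy of 24.5 kcal/mol in electronic energy between the minima at the two ends of the path at B3LYP-D3(BJ)/def2-SVP in the gas phase. The same functional taken alone gives a reaction energy of 24.7 kcal/mol in electronic energy between the minima at the two ends of the path at B3LYP/def2-SVP//B3LYP-D3(BJ)/def2-SVP in the gas phase. The second functional gives a reaction energy of 22.3 kcal/mol in electronic energy between the minima at the two ends of the path at M06-2X/def2-TZVP//B3LYP-D3(BJ)/def2-SVP in the gas phase, and the third gives a reaction energy of 22.1 kcal/mol in electronic energy between the minima at the two ends of the path at ωB97M-V/def2-TZVP//B3LYP-D3(BJ)/def2-SVP in the gas phase.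

The shifts of the barrier against the level of the geometries come next, in the same sequence of levels. According to the calculation, going from B3LYP-D3(BJ)/def2-SVP to B3LYP/def2-SVP//B3LYP-D3(BJ)/def2-SVP, in electronic energy in the gas phase, moves the barrier, counted from the minimum at the reactant end of the path, by 0.2 kcal/mol, which counts as about the same. For the second functional, going from B3LYP-D3(BJ)/def2-SVP to M06-2X/def2-TZVP//B3LYP-D3(BJ)/def2-SVP, in electronic energy in the gas phase, raises the barrier, counted from the minimum at the reactant end of the path, by 6.0 kcal/mol. For the third, going from B3LYP-D3(BJ)/def2-SVP to ωB97M-V/def2-TZVP//B3LYP-D3(BJ)/def2-SVP, in electronic energy in the gas phase, raises the barrier, counted from the minimum at the reactant end of the path, by 2.4 kcal/mol.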